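Note to self: one saddle point, several numbers, keep them apart. The drawing first: `CC(C)(C)[C:2]1=[CH:9][C@H:6]2[C:7](=O)[O:8][C@@H:11]1[C:5](C(F)(F)F)=[CH:3]2>>O=[C:7]=[O:8].CC(C)(C)[c:2]1[cH:11][c:5](C(F)(F)F)[cH:3][cH:6][cH:9]1`.

C11 carries one hydrogen and is bonded to O8. Its two carbon neighbours both bear substituents: C2 holds the tert-butyl group and C5 holds the trifluoromethyl group. C6 carries one hydrogen and is bonded to the carbonyl carbon C7. Its other two neighbours, C9 and C3, each carry a hydrogen and nothing else. So both substituents flank C11, at the oxygen end of the bridge, and C6, at the carbon end, has neither of them next to it. C7 and O8 make up a two-atom bridge between C6 and C11. The other two bridges run through C2 and C9 and through C5 and C3.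

Two bonds break, C6-C7 and C11-O8, and C7 leaves with both its oxygens as carbon dioxide. The six-membered ring of C2, C9, C6, C3, C5 and C11 stays behind as a benzene ring, with C11 between the two substituted carbons.

As drawn, from left to right, this step is a retro-Diels-Alder loss of carbon dioxide from the bicyclic adduct of a 2-pyrone and an alkyne.

Open questions. Which number is "the barrier"? From where is it counted when one molecule goes in? How far does it move with another level on the same geometries, and how far with a continuum solvent? Where does the step end?

The convention comes first: unless something else is named, an energy here is an electronic energy at ωB97M-V/def2-TZVP on geometries from B3LYP-D3(BJ)/def2-SVP in the gas phase, and a barrier is counted from the reactant at its lowest located minimum. The climb to this saddle point comes out as a 21.0 kcal/mol barrier in electronic energy above the reactant at its lowest located minimum at ωB97M-V/def2-TZVP//B3LYP-D3(BJ)/def2-SVP in the gas phase.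

One molecule goes in, so separated partners play no part in the count. The minimum at the reactant end of the path is a starting point of its own. Counted from there, the calculation has a 21.0 kcal/mol barrier in electronic energy above the minimum at the reactant end of the path at ωB97M-V/def2-TZVP//B3LYP-D3(BJ)/def2-SVP in the gas phase.

Now the same geometries under other levels. The barrier in electronic energy above the reactant at its lowest located minimum in the gas phase, always with the saddle point and the minima on both sides as optimised at B3LYP-D3(BJ)/def2-SVP, comes to 16.7 kcal/mol at B3LYP-D3(BJ)/def2-SVP, 16.0 kcal/mol at B3LYP/6-31G(d), 18.5 kcal/mol at PBE0-D3(BJ)/def2-TZVP, 22.0 kcal/mol at ωB97X-D/def2-SVP and 21.0 kcal/mol at ωB97M-V/def2-TZVP.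

Each shift is taken against the level of the geometries themselves. Set against B3LYP-D3(BJ)/def2-SVP, B3LYP/6-31G(d)//B3LYP-D3(BJ)/def2-SVP moves the barrier, counted from the reactant at its lowest located minimum, by 0.7 kcal/mol, which counts as about the same, both in electronic energy in the gas phase. Set against B3LYP-D3(BJ)/def2-SVP, PBE0-D3(BJ)/def2-TZVP//B3LYP-D3(BJ)/def2-SVP raises the barrier, counted from the reactant at its lowest located minimum, by 1.8 kcal/mol, both in electronic energy in the gas phase. Set against B3LYP-D3(BJ)/def2-SVP, ωB97X-D/def2-SVP//B3LYP-D3(BJ)/def2-SVP raises the barrier, counted from the reactant at its lowest located minimum, by 5.3 kcal/mol, both in electronic energy in the gas phase.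

Last, the continuum models: two solvents, two models each. Going from the gas phase to a conductor-like polarizable continuum model of toluene at B3LYP-D3(BJ)/def2-SVP, in electronic energy, moves the barrier, counted from the reactant at its lowest located minimum, by 0.4 kcal/mol, which counts as about the same. Going from the gas phase to the SMD (solvation model based on density) continuum model of toluene at B3LYP-D3(BJ)/def2-SVP, in electronic energy, moves the barrier, counted from the reactant at its lowest located minimum, by 0.3 kcal/mol, which counts as about the same.

The second solvent gets the same pair of models. Going from the gas phase to a conductor-like polarizable continuum model of acetonitrile at B3LYP-D3(BJ)/def2-SVP, in electronic energy, moves the barrier, counted from the reactant at its lowest located minimum, by 0.9 kcal/mol, which counts as about the same. Going from the gas phase to the SMD (solvation model based on density) continuum model of acetonitrile at B3LYP-D3(BJ)/def2-SVP, in electronic energy, moves the barrier, counted from the reactant at its lowest located minimum, by 0.6 kcal/mol, which counts as about the same.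

That leaves the end of the path. The step has a -50.0 kcal/mol reaction energy in electronic energy between the minima at the two ends of the path at B3LYP-D3(BJ)/def2-SVP in the gas phase. The reaction shows a -44.7 kcal/mol reaction energy in electronic energy between the minima at the two ends of the path at ωB97M-V/def2-TZVP//B3LYP-D3(BJ)/def2-SVP in the gas phase.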